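In `Fc1ccccc1[C:4]#[N+:8][S-:5].C[Se][CH:6]=[CH2:7]>>C[Se][C@@H:6]1[S:5][N:8]=[C:4](c2ccccc2F)[CH2:7]1`, the bonds that have to be made are C4-C7 and S5-C6, and no bond breaks outright. The step drawn here, read from left to right, is a 1,3-dipolar cycloaddition of a nitrile sulfide to an alkene. What else has to change? C4-N8 is drawn as a triple bond in the reactant and as a double bond in the product. C7-C6 drops to a single bond.

Now take the molecules one at a time. What is the nitrile sulfide? Its reacting chain runs from C4 through N8 to S5. C4 carries a phenyl ring, and that ring has a fluorine on the carbon next to the point of attachment, the ortho position. N8 bears the formal positive charge and S5 the formal negative charge, and S5 is a terminal atom with N8 as its one neighbour. And the alkene? It is methyl vinyl selenide. C6 bears one hydrogen and the selenium atom, which carries a methyl group. C7 is the terminal methylene carbon, with two hydrogens and no substituent.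

Which end of the alkene joins which end of the chain? As drawn, the methylene carbon C7 joins C4, the carbon with the aryl group, and C6, the carbon with selenium, joins the sulfur S5.

What is new in the product? It is a neutral five-membered ring of sulfur, nitrogen and three carbons, and the formal charges are gone. C4 keeps its aryl group beside its double bond to nitrogen, C7 is now a ring methylene, and C6 now bears sulfur, selenium and one hydrogen as a stereocentre, drawn with one configuration.

The geometries come from B3LYP-D3(BJ)/def2-SVP; the barriers, electronic energies in the gas phase, count from the separated molecules. 12.6 kcal/mol at B3LYP/def2-SVP, 3.9 kcal/mol at B3LYP-D3(BJ)/def2-SVP: this step's barrier moves by -8.7 kcal/mol between the two. The 453 steps of its class computed alike show -9.6 kcal/mol in the median for that change, eight of ten between -11.5 kcal/mol and -7.5 kcal/mol: this step lies inside that span. What to allow for on a next step of this class computed alike: 2.1 kcal/mol around the barrier at B3LYP/def2-SVP with the class's median added, as in eight of ten or more of these steps. On this step itself 12.6 kcal/mol with the median added gives 3.0 kcal/mol, 0.9 kcal/mol from the 3.9 kcal/mol at B3LYP-D3(BJ)/def2-SVP: within that allowance.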